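`O=[N+]([O-])c1ccc(/[C:7]([CH:11]=[CH2:4])=[CH:5]/[CH:1]=[CH:8]\[CH3:2])cc1`

Start with the groups at the reacting atoms: C2 is a methyl carbon on C8, C4 is the methylene end of a vinyl group, and that vinyl group stands on C7, which also bears a nitrophenyl group. Here is the step as drawn: `O=[N+]([O-])c1ccc(/[C:7]([CH:11]=[CH2:4])=[CH:5]/[CH:1]=[CH:8]\[CH3:2])cc1>>O=[N+]([O-])c1ccc([C:7](=[CH:11]/[CH3:4])/[CH:5]=[CH:1]\[CH:8]=[CH2:2])cc1`. The step drawn here, read from left to right, is a [1,7]-sigmatropic hydrogen shift. What is the molecule on the left? It is an open chain of seven carbons, in the sequence C4, C11, C7, C5, C1, C8, C2, with three carbon-carbon double bonds: C11-C4, C5-C7 and C8-C1. The nitrophenyl group is the one substituent on that chain, with its nitro group para to the chain on the benzene ring. C5, C1, C8 and C11 each bear one hydrogen, C4 bears two, and C2 bears three, H2 among them. As drawn, C5 and C2 stand on the same side of the C8-C1 double bond, and C11 and C1 stand on the same side of the C5-C7 double bond. Which bonds change? H2-C2 breaks and H2-C4 forms, so H2 passes from one end of the chain to the other. C8-C1, C5-C7 and C11-C4 each drop to a single bond, while C2-C8, C1-C5 and C7-C11 each rise to a double bond. What is new in the product? C4 is now a methyl carbon holding the former H2, and C2 is now a methylene end. C7 and C8 stand on the same side of the new C1-C5 double bond, and C4 and C5 stand on the same side of the new C7-C11 double bond. Geometries from B3LYP-D3(BJ)/def2-SVP; on them electronic energies in the gas phase, barriers from the reactant at its lowest located minimum. At M06-2X/def2-TZVP this step's barrier is 26.1 kcal/mol, at ωB97M-V/def2-TZVP 27.7 kcal/mol: a move by +1.6 kcal/mol. Among the 151 steps of its class computed alike the median move is +1.4 kcal/mol; between +1.0 kcal/mol and +1.9 kcal/mol lie eight of ten: this step lies inside that span. The barrier at M06-2X/def2-TZVP with the class's median added came within 0.5 kcal/mol of the barrier at ωB97M-V/def2-TZVP in eight of ten or more of these steps: allow for as much on a next step of the class. Tried on this step: 27.5 kcal/mol expected, 27.7 kcal/mol found at ωB97M-V/def2-TZVP: off by 0.2 kcal/mol, inside the allowance.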